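How do I follow this reaction, bond by bond, from the two starting molecules to the ring?

Let us take it slowly and start with the drawing: `C[N+:8](=[CH2:9])[N-:6]C(=O)C(F)(F)F.C1COC([C:5]#[CH:4])O1>>C[N:8]1[CH2:9][CH:4]=[C:5](C2OCCO2)[N:6]1C(=O)C(F)(F)F`. In the first molecule, N8 carries the positive formal charge, a methyl group and a double bond to the methylene carbon C9. N8 is also bonded to N6, which carries the negative formal charge and the trifluoroacetyl group. In the second molecule, C4 is the terminal alkyne carbon and holds one hydrogen, while C5 carries a dioxolane ring, attached through the ring carbon that stands between the two oxygens. As drawn, from left to right, this step is a 1,3-dipolar cycloaddition of an azomethine imine to an alkyne.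

Now lay the two sides next to each other and read off what has to change. Two bonds form, C9-C4 and N6-C5. C9-N8 drops to a single bond. C4-C5 is drawn triple on the left and double on the right. On the right, N8, C9, C4, C5 and N6 stand in one ring, the methyl group, the trifluoroacetyl group and the dioxolane ring remain on the atoms that carried them, and the two formal charges are gone.

For the height of the path and the timing of the two bonds we turn to the calculation. One convention for the energies: unless something else is named, barriers are counted from the complex of the two partners and given in electronic energy, in the gas phase, at B3LYP-D3(BJ)/def2-SVP. And for the bonds: bond orders are Wiberg bond orders in the IAO basis.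

Where on the path does the transition state lie? 26% of the stretch of the path in which the bonds change lies before the transition state. At that place, look at the two forming bonds, C9-C4 and N6-C5: 26% into the stretch of the path in which the bonds change, the electronic energy at B3LYP-D3(BJ)/def2-SVP in the gas phase stands at 16.5 kcal/mol above the complex of the two partners; C9-C4 is 2.11 Å long (bond order 0.38), N6-C5 is 2.46 Å long (0.19). Two heights belong to this saddle point: a 16.5 kcal/mol barrier in electronic energy above the complex of the two partners at B3LYP-D3(BJ)/def2-SVP in the gas phase, and beside it a 19.1 kcal/mol barrier in electronic energy above the complex of the two partners at ωB97M-V/def2-TZVP//B3LYP-D3(BJ)/def2-SVP in the gas phase.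

Is this transition state early or late? Early or late is judged here by the bond orders: on average the two forming bonds have come 27% of their way at the transition state (early under 40%, late over 60%), which makes it early; the place on the way, in per cent of the stretch, is a second measure.

Now the question of timing: do C9-C4 and N6-C5 change together, or one after the other? Along the path N6-C5 lags behind C9-C4. Each bond has its own mark on the stretch: C9-C4 reaches half of its change at 32% of the stretch of the path in which the bonds change, and N6-C5 reaches half of its change at 52% of that stretch. The path runs in one stage.

Turn once more to C9-C4 and N6-C5 and read their lengths and orders again: 98% into the stretch of the path in which the bonds change, the electronic energy at B3LYP-D3(BJ)/def2-SVP in the gas phase stands at 36.1 kcal/mol below the complex of the two partners; C9-C4 is 1.53 Å long (bond order 1.01), N6-C5 is 1.49 Å long (0.94).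

At 98% of that stretch the path is not yet at its end: the energy there lies 11.6 kcal/mol above the minimum at the product end of the path. The calculation gives a reaction energy of -47.7 kcal/mol in electronic energy between the minima at the two ends of the path at B3LYP-D3(BJ)/def2-SVP in the gas phase.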